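`c1(Cl)cc(C/N=C(\N)NC(=O)Cn2ccc3ccc(C#N)cc32)cc([c:3]1[NH:4][C:1](=[O:6])[CH3:5])Cl`

The part that moves is the acetyl group on N4, with its carbonyl carbon C1, its methyl C5 and its oxygen O6, and you asked what it costs that group to swing round. Here is the whole molecule, with the moving bond between C1 and N4: `c1(Cl)cc(C/N=C(\N)NC(=O)Cn2ccc3ccc(C#N)cc32)cc([c:3]1[NH:4][C:1](=[O:6])[CH3:5])Cl` The nitrogen N4 carries H4 and the ring carbon C3, and that ring holds a chlorine on each side of C3. Far from this spot, a chain runs through a guanidine-like unit to an indole bearing a nitrile. What happens here is a turn about the carbon-nitrogen bond in an N-aryl amide. Watch H4 and C3 during that turn, with O6 as your landmark. A neural network potential named OrbMol v2 produced both geometries and energies.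

A forecaster was given the structures, the kind of step and a remark on the starting form, and no number. The forecaster read H4 on the oxygen side, with C3 beside the methyl C5, and took this for the less common cis arrangement of a secondary amide, with the usual trans form as the end. That reading suggested a downhill scan from the higher minimum, and a barrier from the start somewhat smaller than the one from the preferred form. The forecaster reasoned that the chlorines flanking C3 would force the ring nearly perpendicular to the amide plane, leaving the donation from N4 into the carbonyl almost as strong as in an alkyl amide, though the ring's pull on electrons would weaken it a little. The same perpendicular ring, it judged, would ease the clash with the methyl group and leave the cis minimum only modestly destabilised. The distant chain and indole seemed unlikely to matter unless they folded back, and they would affect start and saddle about equally. At the saddle, the forecaster pictured N4 pyramidalising and its lone pair leaving the carbonyl, with C1-N4 losing its partial double bond and stretching toward a single bond to an acyl carbon.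

The calculation followed the turn from the first minimum to the second minimum. In the first minimum H4 stands on the side of O6, and in the second minimum C3 does. At the saddle point both groups on N4 lean toward O6, one on each face of the carbonyl plane. At the saddle point the torsion angle O6-C1-N4-H4 comes to 52°; it is about 5° in the first minimum and about 160° in the second minimum. At the saddle point the dihedral angle O6-C1-N4-C3 comes to -78°; it is about 180° in the first minimum and about 5° in the second minimum. N4-C3 turns as well on the way. In the first minimum the sum of the three bond angles at N4 is 360°, at the transition state about 340°, in the second minimum 356°. C1-O6 goes from 1.21 Å in the first minimum to 1.20 Å at the saddle point and to 1.21 Å in the second minimum. C1-C5 is 1.51 Å in the first minimum, 1.50 Å in the transition structure and 1.51 Å in the second minimum. C1-N4 comes to 1.46 Å at the saddle, against 1.38 Å in the first minimum and 1.38 Å in the second minimum. For the axis at the saddle point the forecast came to 1.44 Å, 0.02 Å too short.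

Gas-phase electronic energy is meant, measured from the starting form, save where noted. The swing over the top costs a barrier of 13.7 kcal/mol in electronic energy, and the same climb comes to a barrier of 14.4 kcal/mol in free energy (298 K, one atmosphere, low modes treated after Grimme). The path was followed from one initial conformer. The guess for the barrier in electronic energy, 15.0 kcal/mol, came out 1.3 kcal/mol too high. Only one of the two paths over the top was followed. The end minus the start is -0.3 kcal/mol in electronic energy, too little to call one the lower. In free energy at 298 K, the end minus the start is 0.0 kcal/mol. OrbMol v2 approximates ωB97M-V/def2-TZVPD.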